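Start with what is drawn. The reactant `[H]/N=C(/N[CH:9]=[O:5])OC` carries a formyl group on nitrogen: C9 holds the hydrogen H9, a double bond to O5, and a single bond to an amine-type nitrogen. That nitrogen is joined in turn to a carbon that bears a methoxy group and an imine nitrogen with its own hydrogen. The product `[H]/N=C(/[NH+]=[C-:9][OH:5])OC` keeps this whole backbone. What differs is the place of H9. The bond C9-H9 breaks and the bond O5-H9 forms, so the hydrogen hops from the formyl carbon to the oxygen next door. C9 is then drawn with a negative formal charge and only two neighbours, and the nitrogen beside it is drawn with a positive formal charge. The three reacting atoms, C9, O5 and H9, form a ring of three atoms at the transition state.

What would one expect from the drawings alone? The forecaster reasoned that giving up a carbonyl for a two-coordinate carbon should cost a great deal of energy, so the transition state should look like the product. The forecaster argued that a hydrogen moving inside a tight triangle would have poor overlap midway, and that the carbonyl double bond would have to be given up before anything new pays back. It thought that the lone pair on the neighbouring nitrogen could ease the cost, and that the methoxy-substituted imine unit could help to spread the positive character growing on nitrogen. The barrier was therefore expected to be very high all the same. The forecaster pictured the carbon-hydrogen bond stretching ahead of the new oxygen-hydrogen bond, and it expected a single pass over one transition state with no resting place.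

Now to the path itself, and two conventions come before it. On the energies, what follows is electronic energy at B3LYP-D3(BJ)/def2-SVP in the gas phase wherever nothing else is named, with each barrier counted from the minimum at the reactant end of the path. On the bonds, by bond order is meant the Wiberg bond order in the IAO basis, by charge the IAO charge.

The place to look near the reactant end is the position of H9 between its two partners. 14% into the stretch of the path in which the bonds change, the electronic energy at B3LYP-D3(BJ)/def2-SVP in the gas phase stands at 77.7 kcal/mol above the minimum at the reactant end of the path; O5-H9 is 1.32 Å long (bond order 0.17), C9-H9 is 1.18 Å long (0.71).

The next question is where the top of the hill sits. The transition state lies at 31% of the stretch of the path in which the bonds change. On that matter, the blind forecast that the transition state would be late does not hold: judged by how far the bond changes have come, the transition state is early.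

How high is it? The calculation gives a barrier of 81.7 kcal/mol in electronic energy above the minimum at the reactant end of the path at B3LYP-D3(BJ)/def2-SVP in the gas phase. Energies taken on the same geometries give a barrier of 79.2 kcal/mol in electronic energy above the minimum at the reactant end of the path at ωB97M-V/def2-TZVP//B3LYP-D3(BJ)/def2-SVP in the gas phase. On the height, the blind forecast of 72.0 kcal/mol for the barrier in electronic energy above the minimum at the reactant end of the path at B3LYP-D3(BJ)/def2-SVP in the gas phase came out 9.7 kcal/mol too low.

Beyond the top, the thing to watch is again H9 and its two distances. 49% into the stretch of the path in which the bonds change, the electronic energy at B3LYP-D3(BJ)/def2-SVP in the gas phase stands at 78.0 kcal/mol above the minimum at the reactant end of the path; O5-H9 is 1.11 Å long (bond order 0.51), C9-H9 is 1.31 Å long (0.33).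

Do the two bonds to H9 change one by one? The calculation places their midpoints as follows: C9-H9 is half changed at 38% of the stretch of the path in which the bonds change, and O5-H9 is half changed at 43% of that stretch. On the sequence, the blind forecast that C9-H9 would change before O5-H9 along the path stays open: the calculation does not settle it.

That leaves the overall form of the path. On this count, the forecast that the path would run in one stage holds: along the path the bonds change in one stage.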